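The forecaster thought first of a substitution at a saturated carbon when it saw `[CH3:2][NH2+:1]C(O)(O)[C:7](=[O:5])[O-]` set beside `[CH3:2][O:5][C:7](=O)C([NH2:1])(O)O`. As drawn, the reactant carries a positive formal charge on N1 and a negative one on its carboxylate group. The methyl carbon C2 is bonded to N1, and the oxygen O5 is bonded to C7. In the step, C2-N1 breaks and C2-O5 forms, and the product as drawn bears no formal charge.

Two considerations entered the forecaster's estimate of the barrier. The forecaster reasoned that a methyl carbon under substitution would want the incoming oxygen and the departing nitrogen nearly in line. It thought that a transfer within one molecule, through a cyclic arrangement of the reacting atoms, could not supply that line, and that the bending should make the step costlier than a transfer between separate partners. Against this, the forecaster argued that a charge-separated reactant without any medium around it should lie high in energy, while the neutral product should lie low. A strong release of energy was therefore expected, and it was expected to pull the barrier down and to move the transition state toward the reactant side. For the geometry, the forecaster assumed that both partial bonds would be stretched. It reasoned that the breaking bond to nitrogen should be lengthened only a little, while the forming bond to oxygen should remain the longer of the two. The transition state was accordingly expected to be early.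

The geometry of the optimised saddle point comes first. It has a single imaginary frequency of 534i cm-1. On the forming side the structure shows C2-O5 measuring 2.10 Å at the transition state, against C2-O5 measuring 1.44 Å at the product end of the path. For this contact, the blind forecast of 2.15 Å for C2-O5 at the transition state is 0.05 Å longer than the calculated value and counts as a hit. On the breaking side the calculation finds C2-N1 measuring 2.17 Å, to be set beside C2-N1 measuring 1.48 Å at the reactant end of the path. The blind forecast of 1.95 Å for C2-N1 at the transition state is 0.22 Å shorter than the calculated value.

How far each bond has come is a question for the bond orders, and a convention is needed: by bond order is meant the Wiberg bond order in the IAO basis, by charge the IAO charge, at B3LYP-D3(BJ)/def2-SVP. The saddle point has C2-O5 with a bond order of 0.42 at the transition state and C2-N1 with a bond order of 0.41. Beside them stands C7-O5 with a bond order of 1.40. In terms of progress, C2-O5 stands at 45% of its change in bond order, and C2-N1 stands at 59% of its change in bond order. For the pair, the two forming and breaking bonds have made 52% of their change in bond order on average. Concerning the course of the path, along the path the bonds change in one stage. As to the place of the saddle point on that path, the blind forecast that the transition state would be early does not hold: the transition state is central.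

The charges can be followed atom by atom. On the nitrogen the analysis assigns -0.24 e on N1 at the reactant end of the path and -0.40 e on N1 at the transition state. The methyl carbon carries -0.30 e on C2 at the reactant end of the path and -0.19 e on C2 at the transition state. The oxygen has -0.55 e on O5 at the reactant end of the path and -0.46 e on O5 at the transition state.

The energies remain, and for them the convention is this: the level is M06-2X/def2-TZVP//B3LYP-D3(BJ)/def2-SVP in the gas phase and the energies are given in electronic energy, unless something else is named; a barrier is counted from the minimum at the reactant end of the path. The balance of the step is a reaction energy of -2.5 kcal/mol in electronic energy between the minima at the two ends of the path at M06-2X/def2-TZVP//B3LYP-D3(BJ)/def2-SVP in the gas phase. At this level, and between these minima, the release of energy is smaller than the forecaster expected. What the calculation shows on the barrier is limited to three functionals applied to one set of structures. One of them yields a 55.6 kcal/mol barrier in electronic energy above the minimum at the reactant end of the path at B3LYP-D3(BJ)/def2-SVP in the gas phase. A second yields a 58.4 kcal/mol barrier in electronic energy above the minimum at the reactant end of the path at ωB97M-V/def2-TZVP//B3LYP-D3(BJ)/def2-SVP in the gas phase. The third, which is the one to which the estimate referred, yields a 61.5 kcal/mol barrier in electronic energy above the minimum at the reactant end of the path at M06-2X/def2-TZVP//B3LYP-D3(BJ)/def2-SVP in the gas phase. The blind forecast of 33.0 kcal/mol for the barrier in electronic energy above the minimum at the reactant end of the path at M06-2X/def2-TZVP//B3LYP-D3(BJ)/def2-SVP in the gas phase lies 28.5 kcal/mol under the calculated value.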